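I start from the drawing: `C[C@@H]1[C@@H](Br)[C@H:4]2[CH:9]=[CH:5][C@@H:8]1[C:2](=O)[O:3]2>>O=[C:2]=[O:3].C[C@@H]1[C@@H](Br)[CH:4]=[CH:9][CH:5]=[CH:8]1`. C4 carries the oxygen O3 and is bonded to the carbon with the bromine. C8 carries the carbonyl carbon C2 and is bonded to the carbon with the methyl group. The bromine and methyl carbons are bonded to each other. C9 and C5 form the double bond that links C4 to C8. O3 and C2 make up the ester bridge across the six-membered carbon ring.

Two bonds must break: C8-C2 and C4-O3. That frees the bridge as a separate molecule. C8-C5 rises to a double bond. C9-C4 rises to a double bond. C5-C9 drops to a single bond. O3-C2 gains double-bond character. The carbon ring remains, with its bromine and its methyl group.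

The step drawn here, read from left to right, is a retro-Diels-Alder loss of carbon dioxide from the bicyclic adduct of a 2-pyrone and an alkene.

The saddle point and the minima on both sides were optimised at B3LYP-D3(BJ)/def2-SVP. Every other level here is a single point on those geometries. I have three questions for each level. How high is the barrier? What is the reaction energy? How far does the barrier shift from the value at the geometry's own level?

Here the level is B3LYP-D3(BJ)/def2-SVP in the gas phase, energies are told in electronic energy and a barrier is measured from the reactant at its lowest located minimum, save where something else is named. I begin there. The calculation gives a 30.4 kcal/mol barrier above the reactant at its lowest located minimum, in electronic energy at B3LYP-D3(BJ)/def2-SVP in the gas phase. Beside it I write a -5.8 kcal/mol reaction energy between the separate, relaxed molecules of the two sides, in electronic energy at B3LYP-D3(BJ)/def2-SVP in the gas phase.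

Now, what does M06-2X/def2-TZVP give? On those same geometries I get a 38.6 kcal/mol barrier above the reactant at its lowest located minimum, in electronic energy at M06-2X/def2-TZVP//B3LYP-D3(BJ)/def2-SVP in the gas phase. For the two sides I note a -5.0 kcal/mol reaction energy between the separate, relaxed molecules of the two sides, in electronic energy at M06-2X/def2-TZVP//B3LYP-D3(BJ)/def2-SVP in the gas phase. In electronic energy in the gas phase, the change from B3LYP-D3(BJ)/def2-SVP to M06-2X/def2-TZVP//B3LYP-D3(BJ)/def2-SVP raises the barrier, counted from the reactant at its lowest located minimum, by 8.2 kcal/mol.

Next functional, same basis set: what about PBE0-D3(BJ)/def2-TZVP? Here I find a 34.2 kcal/mol barrier above the reactant at its lowest located minimum, in electronic energy at PBE0-D3(BJ)/def2-TZVP//B3LYP-D3(BJ)/def2-SVP in the gas phase. The two sides stand at a -2.7 kcal/mol reaction energy between the separate, relaxed molecules of the two sides, in electronic energy at PBE0-D3(BJ)/def2-TZVP//B3LYP-D3(BJ)/def2-SVP in the gas phase. In electronic energy in the gas phase, the change from B3LYP-D3(BJ)/def2-SVP to PBE0-D3(BJ)/def2-TZVP//B3LYP-D3(BJ)/def2-SVP raises the barrier, counted from the reactant at its lowest located minimum, by 3.8 kcal/mol.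

On to ωB97X-D/def2-TZVP. I take down a 35.8 kcal/mol barrier above the reactant at its lowest located minimum, in electronic energy at ωB97X-D/def2-TZVP//B3LYP-D3(BJ)/def2-SVP in the gas phase. With it goes a -7.5 kcal/mol reaction energy between the separate, relaxed molecules of the two sides, in electronic energy at ωB97X-D/def2-TZVP//B3LYP-D3(BJ)/def2-SVP in the gas phase. In electronic energy in the gas phase, the change from B3LYP-D3(BJ)/def2-SVP to ωB97X-D/def2-TZVP//B3LYP-D3(BJ)/def2-SVP raises the barrier, counted from the reactant at its lowest located minimum, by 5.4 kcal/mol.

I keep that functional and change the basis set: what does ωB97X-D/def2-SVP give? The answer is a 38.3 kcal/mol barrier above the reactant at its lowest located minimum, in electronic energy at ωB97X-D/def2-SVP//B3LYP-D3(BJ)/def2-SVP in the gas phase. Its partner is a -1.7 kcal/mol reaction energy between the separate, relaxed molecules of the two sides, in electronic energy at ωB97X-D/def2-SVP//B3LYP-D3(BJ)/def2-SVP in the gas phase. In electronic energy in the gas phase, the change from B3LYP-D3(BJ)/def2-SVP to ωB97X-D/def2-SVP//B3LYP-D3(BJ)/def2-SVP raises the barrier, counted from the reactant at its lowest located minimum, by 7.9 kcal/mol.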